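`CC(C)[N+:1](=[CH2:2])[B-:4](F)(F)[CH2:8]/[CH:7]=[CH:6]/C>>CC(C)[N:1]([CH2:2][C@H:6](C)[CH:7]=[CH2:8])[B:4](F)F`

`COC(=O)C[N+:1](=[CH2:2])[B-:4](F)(F)[CH2:8]/[CH:7]=[CH:6]/C>>COC(=O)C[N:1]([CH2:2][C@H:6](C)[CH:7]=[CH2:8])[B:4](F)F`

Read from left to right, both reactions drawn here are of one class: each is a transfer of the allyl group from boron to the imine carbon within the adduct of an allylborane with an imine, over a ring of six, giving an aminoborane.

The single change between the two structures is the group on N1: the isopropyl member carries an isopropyl group there, and the (methoxycarbonyl)methyl member carries a methylene carbon bearing an ester group. In both reactants, N1 has a formal positive charge and a double bond to the methylene carbon C2. N1 is also bonded to B4, which has a formal negative charge and carries two fluorine atoms and a butenyl chain. This chain is attached to boron through C8, has its double bond between C6 and C7, and ends in a methyl group on C6. In both reactions, the C6-C2 bond forms and the C8-B4 bond breaks. C6-C7 drops to a single bond, C7-C8 rises to a double bond, and N1-C2 drops to a single bond. The varied group therefore sits directly on N1, one of the six atoms of the ring, and its own bond to N1 stays intact. Each product is a neutral aminoborane in which N1 keeps its group and remains attached to B4, now a difluoroboron centre, and to C2. C2 is joined to C6, a stereocentre bearing a methyl group and a vinyl group built from C7 and C8.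

Every barrier below is an electronic energy in the gas phase; both members' barriers are counted from the reactant at its lowest located minimum; no structure is optimised anew for either level: the geometries are those of B3LYP-D3(BJ)/def2-SVP; which barrier is the lower is said only for gaps over 1.0 kcal/mol. The members are compared by their boat transition states, and the chair ones are left out.

The isopropyl member comes to a barrier of 16.8 kcal/mol at B3LYP/def2-SVP, the (methoxycarbonyl)methyl member to one of 16.4 kcal/mol: 0.4 kcal/mol apart, and so too close to call.

For the isopropyl member the barrier at B3LYP-D3(BJ)/def2-SVP is 14.1 kcal/mol, for the (methoxycarbonyl)methyl member it is 12.1 kcal/mol: the two lie 2.0 kcal/mol apart, and the (methoxycarbonyl)methyl member has the lower barrier.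

The isopropyl member's barrier moves by -2.7 kcal/mol from B3LYP/def2-SVP to B3LYP-D3(BJ)/def2-SVP, the (methoxycarbonyl)methyl member's by -4.3 kcal/mol; the (methoxycarbonyl)methyl member's barrier less the isopropyl member's makes a gap of -0.4 kcal/mol before the change and of -2.0 kcal/mol after, a move of 1.6 kcal/mol.

Taking the counted pairs of the class together, 182 pairs of 134 reactions, the same change of level moves a barrier by 1.4 kcal/mol in the median and a pair's gap by 0.4 kcal/mol, sizes without sign; eight of ten gaps move by 1.5 kcal/mol or less; where the gap is called at B3LYP/def2-SVP, in 113 pairs, the order holds at B3LYP-D3(BJ)/def2-SVP in 99, turns in none and is too close to call in 14; this pair is among those counted.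

When a further pair of the class is taken up, take the gap at B3LYP/def2-SVP as the estimate of the gap at B3LYP-D3(BJ)/def2-SVP, usually to within 1.5 kcal/mol; against a gap's 0.4 kcal/mol, a barrier's own median move is 1.4 kcal/mol: twice as much or more; none of these numbers says how accurate either level is.

The gap of this pair moves by 1.6 kcal/mol, which lies beyond the 1.5 kcal/mol that covers eight cases of ten; too close to call at B3LYP/def2-SVP, the pair's order is called at B3LYP-D3(BJ)/def2-SVP: the (methoxycarbonyl)methyl member has the lower barrier.

How often such an estimate holds was counted on some computed cases of the class; for further cases it may hold less often.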